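Which bonds change in `[H]/N=N\[CH:8]=[CH2:4].O[CH2:6][CH3:7]>>O[CH:6]=[CH2:7].[H]/N=N\[CH2:8][CH3:4]`, and how high is the barrier of this step? The bonds change in a ring of six atoms at the saddle point, running H6, C6, C7, H7, C4, C8. Two carbon-hydrogen bonds form, two carbon-hydrogen bonds break, a carbon-carbon single bond becomes a double bond and a carbon-carbon double bond becomes a single bond: this step and the other members of its class, steps that start from two molecules, taken from a public data set and computed anew, share this pattern of bonds. The class takes in which changing bonds share an atom and leaves out all else in a structure; in size the members go up to 10 non-hydrogen atoms. One molecule is ethanol: C6 carries the hydroxyl group, H6 and one further hydrogen, and C7 is the methyl carbon, carrying H7 and two further hydrogens. The other molecule is ethenyldiazene: C8 carries one hydrogen and the diazenyl group, a nitrogen-nitrogen double bond that ends in a hydrogen, and C4 is a methylene end joined to C8 by a double bond. The step passes H6 from C6 to C8 and H7 from C7 to C4: C6-H6 and C7-H7 break, while H6-C8 and H7-C4 form. C6-C7 rises to a double bond, and C8-C4 drops to a single bond. The products are ethenol, whose C6 bears the hydroxyl group and one hydrogen and whose C7 is a methylene end, and ethyldiazene, whose C8 bears two hydrogens and the diazenyl group and whose C4 is a methyl carbon. In this class two molecules meet at the saddle point; level, geometries and harmonic frequencies: B3LYP-D3(BJ)/def2-SVP, gas phase; both barriers count from the separated molecules. The zero-point energy is the vibrational energy left at absolute zero; the saddle point's share less the starting point's is added to the electronic barrier. This step's barrier is 39.2 kcal/mol in electronic energy and 36.4 kcal/mol with zero-point energy: a correction of -2.8 kcal/mol. Four in five of 74 counted steps of the class show a correction from -4.0 kcal/mol to -2.7 kcal/mol, median -3.3 kcal/mol; this step's correction lies inside that range. On a further step of the class take 3.3 kcal/mol off the electronic barrier and keep a margin of 0.7 kcal/mol: that held in at least four of five counted steps. What the median correction gives here, 35.9 kcal/mol, misses the computed 36.4 kcal/mol by 0.5 kcal/mol: inside the margin. On the same geometries the more reliable ωB97M-V/def2-TZVP gives this step an electronic barrier of 50.2 kcal/mol.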